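Two reactions share one partner, `CC(=O)/[CH:8]=[N+:1](\C)[CH2-:6]`, in which N1 stands between a bare methylene end, C6, and C8, which bears an acetyl group. The second partner is a terminal alkyne, drawn for the dimethoxyboryl member as `COB(OC)[C:9]#[CH:10]` and for the trifluoromethyl member as `FC(F)(F)[C:9]#[CH:10]`. The reaction of the dimethoxyboryl member is drawn as `CC(=O)/[CH:8]=[N+:1](\C)[CH2-:6].COB(OC)[C:9]#[CH:10]>>COB(OC)[C:9]1=[CH:10][C@@H:8](C(C)=O)[N:1](C)[CH2:6]1`. In each member C8-C10 and C6-C9 form. The product holds a five-membered ring with one nitrogen. The varied group sits directly on C9, an atom that gains a bond, and C10 next to it carries only hydrogen.

From these structures the forecaster reasoned that the barrier would depend mainly on how strongly the group on C9 would pull electron density out of the triple bond. The trifluoromethyl group was expected to act as a strong inductive acceptor and to lower the empty orbital of the alkyne. The dimethoxyboryl group should also withdraw through the empty orbital on boron, but the forecaster thought that lone pairs of the two methoxy oxygens would blunt much of that pull. The forecaster reasoned as well that the trifluoromethyl group would take up less room around C9 during attack by C6. The forecaster expected the trifluoromethyl member to have the lower barrier, and it reasoned that activation by the empty boron orbital would keep the gap from being large.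

Here the level is ωB97M-V/def2-TZVP//B3LYP-D3(BJ)/def2-SVP in the gas phase, energies are told in electronic energy and a barrier is measured from the separated molecules, save where something else is named. The blind forecast that the trifluoromethyl member would have the lower barrier holds: the barrier in electronic energy above the separated molecules at ωB97M-V/def2-TZVP//B3LYP-D3(BJ)/def2-SVP in the gas phase for the trifluoromethyl member, -1.6 kcal/mol, is lower than that for the dimethoxyboryl member, 0.1 kcal/mol. On the size of the gap, the blind forecast of 2.0 kcal/mol for the gap by which the trifluoromethyl member would lie below the other, both barriers taken in electronic energy above the separated molecules at ωB97M-V/def2-TZVP//B3LYP-D3(BJ)/def2-SVP in the gas phase, came out 0.3 kcal/mol too large, which counts as a hit. Set member against member, the barrier in electronic energy above the separated molecules at ωB97M-V/def2-TZVP//B3LYP-D3(BJ)/def2-SVP in the gas phase of the dimethoxyboryl member lies 1.7 kcal/mol above that of the trifluoromethyl member.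

The transition states come next. The transition state is early in both members. The bond orders are of Wiberg's kind, in the IAO basis, at B3LYP-D3(BJ)/def2-SVP. The bond at the varied carbon, C6-C9, is the one to ask about now. On this bond, the share of its change in bond order that C6-C9 has made at the transition state of the trifluoromethyl member, 20%, and that at the transition state of the dimethoxyboryl member, 21%, are about the same. The two saddle points have C6-C9 measuring 2.41 Å at the transition state of the trifluoromethyl member and C6-C9 measuring 2.44 Å at the transition state of the dimethoxyboryl member.

The other new bond, C8-C10, joins C10, which carries only hydrogen, to C8, which carries the acetyl group. For this second bond, the share of its change in bond order that C8-C10 has made at the transition state of the dimethoxyboryl member, 31%, is larger than that at the transition state of the trifluoromethyl member, 19%. As a distance, C8-C10 at the transition state of the dimethoxyboryl member, 2.22 Å, is shorter than that bond at the transition state of the trifluoromethyl member, 2.52 Å.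

Each member's two bonds can also be set side by side. At the transition state of the trifluoromethyl member, C6-C9 and C8-C10 are about equally far along, and C6-C9 at the transition state of the trifluoromethyl member, 2.41 Å, is shorter than C8-C10, 2.52 Å. Within the other member, C6-C9 at the transition state of the dimethoxyboryl member, 2.44 Å, is longer than C8-C10, 2.22 Å.

At the end of the step, the reaction energy in electronic energy between the separate, relaxed molecules of the two sides at ωB97M-V/def2-TZVP//B3LYP-D3(BJ)/def2-SVP in the gas phase for the dimethoxyboryl member, -69.9 kcal/mol, is higher than that for the trifluoromethyl member, -82.7 kcal/mol.

Does the C8-C10 distance at the transition state go along with the barrier here?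

In this pair the lower barrier in electronic energy above the separated molecules at ωB97M-V/def2-TZVP//B3LYP-D3(BJ)/def2-SVP in the gas phase goes with the longer C8-C10 distance at the transition state.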